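The forecaster thought first of a cycloaddition in which a diene closes onto an aldehyde carbonyl. The drawn structures show as much: `C[C:2](=[CH2:5])[C:9](F)=[CH2:4].COC(=O)[CH:8]=[O:6]>>COC(=O)[C@H:8]1[CH2:4][C:9](F)=[C:2](C)[CH2:5][O:6]1`. In the product a six-membered ring holds O6, and two new bonds make it, C4-C8 forms and C5-O6 forms. To name the two molecules, partner A is `[CH2:5]=[C:2](C)[C:9](=[CH2:4])F`, which bears C2, C4, C5 and C9, and partner B is `COC(=O)[CH:8]=[O:6]`, which bears O6 and C8.

How would the two new bonds look at the saddle point? The forecaster reasoned that the ester group next to C8 should make that carbon the electrophilic end of the carbonyl. It reasoned that fluorine and the methyl group would push electron density toward the diene termini, so that C4 should be the better nucleophilic end. From this the forecaster expected the carbon-carbon contact to be a typical partly formed bond. The carbon-oxygen contact was expected to be considerably longer, since the forecaster thought that this bond would tighten only afterwards.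

How high would the climb be? The forecaster argued that the carbonyl partner should react more easily than an unactivated alkene would. It expected the climb nonetheless to be of middling height, because the forecaster assumed that no acid would help in the gas phase.

Where on the path would the saddle point lie? The forecaster judged that the reaction should release a moderate amount of energy over a moderate climb. With one bond pictured as partly made and the other as hardly started, the forecaster concluded that the saddle point would be central.

Now to the optimised saddle point, where the reacting atoms form a ring of six atoms and the shape is exo. The carbon-carbon contact comes out as C4-C8 at 2.10 Å at the transition state. On this distance, the forecast of 2.05 Å for C4-C8 came out 0.05 Å too short, which counts as a hit.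

The other contact is found as C5-O6 at 2.00 Å. The forecast of 2.50 Å for C5-O6 came out 0.50 Å too long.

What does the motion across the saddle point consist of? The structure has a single imaginary frequency of 475i cm-1, and of the stretching of the two forming bonds in the imaginary mode, C4-C8 makes up 52%.

The height needs a convention: energies are given in electronic energy at ωB97M-V/def2-TZVP//B3LYP-D3(BJ)/def2-SVP in the gas phase, unless something else is named, and a barrier is counted from the separated molecules. The geometry's own level yields a 12.4 kcal/mol barrier in electronic energy above the separated molecules at B3LYP-D3(BJ)/def2-SVP in the gas phase. The refined energy gives an 18.6 kcal/mol barrier in electronic energy above the separated molecules at ωB97M-V/def2-TZVP//B3LYP-D3(BJ)/def2-SVP in the gas phase. For the climb, the blind forecast of 22.0 kcal/mol for the barrier in electronic energy above the separated molecules at ωB97M-V/def2-TZVP//B3LYP-D3(BJ)/def2-SVP in the gas phase came out 3.4 kcal/mol too high.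

The position along the path remains, and it rests on bond orders; the bond orders are of Wiberg's kind, in the IAO basis and the charges are IAO charges, at B3LYP-D3(BJ)/def2-SVP. In these terms C4-C8 has covered 44% of the way to its product bond order at the transition state, and C5-O6 has covered 37% of the way to its product bond order. On average the two forming bonds stand at 40% of their change in bond order. As to the place of the saddle point, the blind forecast that the transition state would be central holds: this is a central transition state.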